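Five atoms make up the ring in which the bonds change, and the reaction as drawn names them: `[CH2:7]=[N+:1]=[N-:2].COC(=O)CN1C(=O)[CH:9]=[CH:5]C1=O>>COC(=O)CN1C(=O)[C@@H:9]2[CH2:7][N:1]=[N:2][C@@H:5]2C1=O`. On the left stands diazomethane, `[CH2:7]=[N+:1]=[N-:2]`, a chain of three atoms: the methylene carbon C7, the middle nitrogen N1 with a formal plus charge, and the end nitrogen N2 with a formal minus charge. Beside it stands a maleimide, `COC(=O)CN1C(=O)[CH:9]=[CH:5]C1=O`, whose one carbon-carbon double bond, C9-C5, lies in a five-membered imide ring. Each of C9 and C5 carries one carbonyl group of that ring, and the imide nitrogen carries a side chain with a methyl ester.

What has to happen? The two ends of the chain must reach the two carbons of the double bond: C7 goes to C9, and N2 goes to C5. So C7-C9 forms and N2-C5 forms in the same step, and the chain and the alkene close into a new ring. On the diazo side, C7-N1 drops to a single bond, and the formal charges on N1 and N2 are gone in the product. On the alkene side, C9-C5 drops to a single bond. N1 and N2 are joined by a double bond as drawn on both sides of the arrow. The product, `COC(=O)CN1C(=O)[C@H:5]2[N:2]=[N:1][CH2:7][C@H:9]2C1=O`, has two rings: a new five-membered ring of three carbons and two nitrogens shares the C9-C5 bond with the imide ring. How high is the barrier to that product?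

Energies are electronic, at B3LYP-D3(BJ)/def2-SVP; the barrier is counted from the complex of the two partners; each number in a solvent rests on single points at the gas-phase geometries and is set against the gas phase; 0.5 kcal/mol or less counts as about the same. For the closing of this ring the calculation gives a barrier of 9.9 kcal/mol in the gas phase. The side chain on the imide nitrogen is drawn the same on both sides of the arrow. In acetonitrile the conductor-like model lowers the barrier by 1.0 kcal/mol and SMD lowers it by 0.8 kcal/mol. Both carbonyl groups of the imide ring stay on C9 and C5 in the product. In toluene the conductor-like model lowers the barrier by 0.5 kcal/mol and SMD lowers it by 0.2 kcal/mol: both count as about the same as in the gas phase. In the product, N2 is bonded to C5 and N1 to C7. In the conductor-like model the barrier comes out about the same in acetonitrile and in toluene: 0.5 kcal/mol apart. By charge is meant the IAO charge. The labelled atoms are the carbon C7 and the nitrogens N1 and N2 of the chain with the alkene carbons C9 and C5; at them C7-C9 and N2-C5 form, while C7-N1 and C9-C5 drop to single bonds. At the transition state the labelled atoms bear 0.23 e less charge, signs aside, than at the reactant end of the path. In every 100 steps computed alike whose labelled atoms bear over 0.10 e less charge, signs aside, at the transition state, acetonitrile in the conductor-like model lowers the barrier in 31, raises it in 33 and leaves it about the same in 36: this step belongs to the 31 with the lower barrier; in SMD acetonitrile lowers this step's barrier.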